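Start where the forecaster started: you get the structures, the bonds that change, the level and the medium, and you get no number from the calculation at all. So look at what it had in front of it. The reaction as drawn is `C[N:4](C)Cc1ccccc1F.N#C[CH2:8][Br:9]>>C[N+:4](C)(Cc1ccccc1F)[CH2:8]C#N.[Br-:9]`. The step drawn here, read from left to right, is a Menshutkin reaction (an amine with an alkyl halide). Partner A is `C[N:4](C)Cc1ccccc1F`, which bears N4, and partner B is `N#C[CH2:8][Br:9]`, which bears C8 and Br9.

What can you read off these drawings? N4 carries two methyl groups and a benzyl arm, and the ring of that arm has a fluorine on the carbon next to the one bearing the arm. C8 sits between the cyano group and Br9. The bond N4-C8 forms, and the bond C8-Br9 breaks. The drawing gives you no energy and no distance, and those are what you would have to estimate.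

What would you make of it? The forecaster reasoned that the fluorine should draw electron density through the benzylic carbon and slightly lower the energy of the nitrogen lone pair. The forecaster expected a slightly weaker nucleophile from this, and it expected the two methyl groups to keep N4 reasonably accessible. The forecaster thought the cyano group would make C8 a good site for attack, and it thought bromide would be an excellent leaving group. The forecaster concluded that these features should give a barrier lower than that of a simple alkyl bromide.

And the distances at the transition state? The forecaster expected N4-C8 to be still longer than the final single bond. It expected C8-Br9 to be stretched beyond its normal length.

What about the look of the transition state? The forecaster expected the bond orders to be fairly symmetric. The forecaster assumed that the step would be moderately exothermic, and it reasoned that the cyano group should stabilise a transition state with its charge spread out. The forecaster concluded that the transition state would be central, near the middle of the path.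

Now open the calculation. How many stages does the path have? The path runs in one stage. Next, take the orbitals of the two partners. For partner A the calculation places the HOMO of partner A at -6.1 eV at B3LYP-D3(BJ)/ma-def2-SVP (with p functions on hydrogen), and for partner B it places the LUMO of partner B at -1.8 eV at B3LYP-D3(BJ)/ma-def2-SVP (with p functions on hydrogen). Which pairing lies closer? The gap from the HOMO of partner B to the LUMO of partner A at B3LYP-D3(BJ)/ma-def2-SVP (with p functions on hydrogen), 7.4 eV, is larger than the gap from the HOMO of partner A to the LUMO of partner B at B3LYP-D3(BJ)/ma-def2-SVP (with p functions on hydrogen), 4.3 eV.

Turn to the new bond. The path ends with N4-C8 measuring 1.51 Å at the product end of the path, and back at the saddle point you find N4-C8 measuring 2.24 Å at the transition state. The forecast of 2.10 Å for N4-C8 came out 0.14 Å too short, which counts as a hit.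

Then the bond that goes. The optimised structures start from C8-Br9 measuring 1.98 Å at the reactant end of the path and reach C8-Br9 measuring 2.40 Å at the transition state. The forecast of 2.45 Å for C8-Br9 came out 0.05 Å too long, which counts as a hit.

Lengths are one way of looking at the saddle point, and you now need a second. Here are the definitions: by bond order is meant the Wiberg bond order in the IAO basis, by charge the IAO charge. With those in hand, the saddle point shows N4-C8 with a bond order of 0.31 at the transition state and C8-Br9 with a bond order of 0.51. These bond orders are less symmetric than the forecaster expected. And the electrons? Partner A has given up 0.35 e of charge at the transition state, and partner B has taken up 0.35 e of charge at the transition state.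

How far along does that put each bond? N4-C8 stands at 31% of its change in bond order at the transition state, and C8-Br9 stands at 46% of its change in bond order. On average the two forming and breaking bonds stand at 39% of their change in bond order. The same structure carries a synchronicity of 0.81 at the transition state. As to where the saddle point stands on the path, the blind forecast that the transition state would be central does not hold: the transition state is early.

That leaves the energies, and you should know how they are counted. Barriers are counted from the separated molecules; the geometries were optimised in that medium too; unless something else is named they are given in electronic energy, in a conductor-like polarizable continuum model of acetonitrile, at B3LYP-D3(BJ)/ma-def2-SVP (with p functions on hydrogen). For the step as a whole, the calculation gives a reaction energy of -23.8 kcal/mol in electronic energy between the separate, relaxed molecules of the two sides at B3LYP-D3(BJ)/ma-def2-SVP (with p functions on hydrogen) in a conductor-like polarizable continuum model of acetonitrile. What does the medium do? Going from the gas phase to a conductor-like polarizable continuum model of acetonitrile at B3LYP-D3(BJ)/ma-def2-SVP (with p functions on hydrogen), both on the geometries optimised in a conductor-like polarizable continuum model of acetonitrile, in electronic energy, lowers the barrier, counted from the separated molecules, by 4.4 kcal/mol.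

Now the barrier itself, which comes at several levels. One figure is a barrier of 10.2 kcal/mol in electronic energy above the separated molecules at M06-2X/def2-TZVP//B3LYP-D3(BJ)/ma-def2-SVP (with p functions on hydrogen) in a conductor-like polarizable continuum model of acetonitrile. A second is a barrier of 10.9 kcal/mol in electronic energy above the separated molecules at ωB97M-V/def2-TZVP//B3LYP-D3(BJ)/ma-def2-SVP (with p functions on hydrogen) in a conductor-like polarizable continuum model of acetonitrile. A third is a barrier of 11.1 kcal/mol in electronic energy above the separated molecules at ωB97X-D/def2-TZVP//B3LYP-D3(BJ)/ma-def2-SVP (with p functions on hydrogen) in a conductor-like polarizable continuum model of acetonitrile. The fourth is a barrier of 2.6 kcal/mol in electronic energy above the separated molecules at B3LYP-D3(BJ)/ma-def2-SVP (with p functions on hydrogen) in a conductor-like polarizable continuum model of acetonitrile. The blind forecast of 17.0 kcal/mol for the barrier in electronic energy above the separated molecules at B3LYP-D3(BJ)/ma-def2-SVP (with p functions on hydrogen) in a conductor-like polarizable continuum model of acetonitrile came out 14.4 kcal/mol too high.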